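What does "the barrier" of the step `CO[C:2](=[CH2:8])[O:5][CH2:3][C:6](c1ccc(O)cc1)=[CH2:4]>>CO[C:2]([CH2:8][CH2:4][C:6](c1ccc(O)cc1)=[CH2:3])=[O:5]` mean, given that one saddle point can be quoted as several different numbers?

C8-C4 has to form and O5-C3 has to break. C8 is the methylene end of the vinyl unit on C2, and C2 also carries the methoxy group. C4 is the methylene end of the alkene on C6, and C6 also carries the hydroxyphenyl group. O5 joins C2 to C3, and C3 is bonded to C6. The bonding between these atoms has to shift as well: C2-O5 rises to a double bond, C3-C6 rises to a double bond, C8-C2 drops to a single bond and C6-C4 drops to a single bond. In the product, O5 is the carbonyl oxygen of the ester group on C2, and C3 is a new methylene end on C6. The step drawn here, read from left to right, is a Claisen-type [3,3]-sigmatropic rearrangement of an allyl vinyl or allyl aryl ether, sulfide or amine. At the saddle point the reacting atoms form a ring of six atoms, in the chair shape.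

Two questions remain open. From which point is the climb to this saddle point counted? How strongly does its height depend on the level at which the energy is evaluated on fixed geometries?

One convention comes ahead of any number: unless something else is named, an energy here is an electronic energy at ωB97M-V/def2-TZVP on geometries from B3LYP-D3(BJ)/def2-SVP in the gas phase, and a barrier is counted from the reactant at its lowest located minimum. On that count, the calculation arrives at a 23.2 kcal/mol barrier in electronic energy above the reactant at its lowest located minimum at ωB97M-V/def2-TZVP//B3LYP-D3(BJ)/def2-SVP in the gas phase.

The same saddle point has another possible starting point, the minimum where the path itself begins. Here the path shows a 20.6 kcal/mol barrier in electronic energy above the minimum at the reactant end of the path at ωB97M-V/def2-TZVP//B3LYP-D3(BJ)/def2-SVP in the gas phase.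

Now the level, with the geometries held fixed. On the geometries optimised at B3LYP-D3(BJ)/def2-SVP, the saddle point's and those of the minima on both sides, the barrier in electronic energy above the reactant at its lowest located minimum in the gas phase comes to 19.0 kcal/mol at B3LYP-D3(BJ)/def2-SVP, 16.8 kcal/mol at B3LYP-D3(BJ)/6-31G(d), 22.5 kcal/mol at ωB97X-D/6-311+G(d,p) and 23.2 kcal/mol at ωB97M-V/def2-TZVP. How do two of these levels stand against the level of the geometries themselves? Going from B3LYP-D3(BJ)/def2-SVP to B3LYP-D3(BJ)/6-31G(d)//B3LYP-D3(BJ)/def2-SVP, in electronic energy in the gas phase, lowers the barrier, counted from the reactant at its lowest located minimum, by 2.2 kcal/mol. Likewise, going from B3LYP-D3(BJ)/def2-SVP to ωB97X-D/6-311+G(d,p)//B3LYP-D3(BJ)/def2-SVP, in electronic energy in the gas phase, raises the barrier, counted from the reactant at its lowest located minimum, by 3.5 kcal/mol.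

Where does the step lead? The path ends at `C=C(CCC(=O)OC)c1ccc(O)cc1`. The step has a reaction energy in electronic energy between the minima at the two ends of the path at B3LYP-D3(BJ)/def2-SVP in the gas phase that comes to -38.2 kcal/mol. The same path shows a reaction energy in electronic energy between the minima at the two ends of the path at ωB97M-V/def2-TZVP//B3LYP-D3(BJ)/def2-SVP in the gas phase that comes to -39.4 kcal/mol.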